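`CO[C@:6]1(C(C)C)[CH:3]=[CH:8][C:2]1=O`

Let us begin at the board with the four-membered ring. C6 carries two substituents besides its ring bonds, a methoxy group and an isopropyl group. Its two ring neighbours are C3, which bears one hydrogen, and C2, the carbonyl carbon. C8, also bearing one hydrogen, closes the ring between C3 and C2, and the ring double bond joins C3 and C8. So the carbon with both substituents stands directly beside the carbonyl carbon.

We write the step out in full: `CO[C@:6]1(C(C)C)[CH:3]=[CH:8][C:2]1=O>>CO/[C:6](C(C)C)=[CH:3]/[CH:8]=[C:2]=O`.

As drawn, from left to right, this step is an electrocyclic ring opening of a cyclobutenone to a vinylketene.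

Now we read across the arrow. C2-C6 breaks, and the ring is gone. C3-C6 rises to a double bond, and C8-C3 drops to a single bond. C2-C8 rises to a double bond, so C2 ends up with two double bonds, one to C8 and one to its oxygen.

The saddle point and the minima on both sides are optimised at B3LYP-D3(BJ)/def2-SVP, and each other level on our board is a single point on those geometries. Three questions stand open. How high is the barrier at each level? What reaction energy goes with each level? And how far does each barrier lie from the one at the level of the geometry?

One convention for the board: unless something else is named, an energy here is an electronic energy at B3LYP-D3(BJ)/def2-SVP in the gas phase, and a barrier is counted from the reactant at its lowest located minimum.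

At the geometry's own level, the calculation finds a barrier of 24.2 kcal/mol in electronic energy above the reactant at its lowest located minimum at B3LYP-D3(BJ)/def2-SVP in the gas phase. With the dispersion term left off, we write down a barrier of 24.7 kcal/mol in electronic energy above the reactant at its lowest located minimum at B3LYP/def2-SVP//B3LYP-D3(BJ)/def2-SVP in the gas phase. Changing the basis set gives a barrier of 23.0 kcal/mol in electronic energy above the reactant at its lowest located minimum at B3LYP-D3(BJ)/def2-TZVP//B3LYP-D3(BJ)/def2-SVP in the gas phase. A change of functional brings a barrier of 26.7 kcal/mol in electronic energy above the reactant at its lowest located minimum at PBE0-D3(BJ)/def2-SVP//B3LYP-D3(BJ)/def2-SVP in the gas phase. The last entry on the board has a barrier of 28.4 kcal/mol in electronic energy above the reactant at its lowest located minimum at ωB97M-V/def2-TZVP//B3LYP-D3(BJ)/def2-SVP in the gas phase.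

Now the reaction energies, in the same order. The geometry's own level has a reaction energy of -8.5 kcal/mol in electronic energy between the separate, relaxed molecules of the two sides at B3LYP-D3(BJ)/def2-SVP in the gas phase. With the dispersion term left off, we have a reaction energy of -10.2 kcal/mol in electronic energy between the separate, relaxed molecules of the two sides at B3LYP/def2-SVP//B3LYP-D3(BJ)/def2-SVP in the gas phase. Changing the basis set gives a reaction energy of -10.7 kcal/mol in electronic energy between the separate, relaxed molecules of the two sides at B3LYP-D3(BJ)/def2-TZVP//B3LYP-D3(BJ)/def2-SVP in the gas phase. The change of functional brings a reaction energy of -4.5 kcal/mol in electronic energy between the separate, relaxed molecules of the two sides at PBE0-D3(BJ)/def2-SVP//B3LYP-D3(BJ)/def2-SVP in the gas phase. The last entry has a reaction energy of -4.7 kcal/mol in electronic energy between the separate, relaxed molecules of the two sides at ωB97M-V/def2-TZVP//B3LYP-D3(BJ)/def2-SVP in the gas phase.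

Let us now set each barrier against the one at the geometry's own level, and begin with the dispersion term. At B3LYP-D3(BJ)/def2-SVP, in electronic energy, the D3(BJ) dispersion term moves the barrier, counted from the reactant at its lowest located minimum, by 0.5 kcal/mol, which counts as about the same. We turn to the basis set: going from B3LYP-D3(BJ)/def2-SVP to B3LYP-D3(BJ)/def2-TZVP//B3LYP-D3(BJ)/def2-SVP, in electronic energy in the gas phase, lowers the barrier, counted from the reactant at its lowest located minimum, by 1.2 kcal/mol. Then we take the change of functional: going from B3LYP-D3(BJ)/def2-SVP to PBE0-D3(BJ)/def2-SVP//B3LYP-D3(BJ)/def2-SVP, in electronic energy in the gas phase, raises the barrier, counted from the reactant at its lowest located minimum, by 2.6 kcal/mol. And for the last entry on the board, going from B3LYP-D3(BJ)/def2-SVP to ωB97M-V/def2-TZVP//B3LYP-D3(BJ)/def2-SVP, in electronic energy in the gas phase, raises the barrier, counted from the reactant at its lowest located minimum, by 4.2 kcal/mol.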